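Look at the reacting end of `CO[C:1](=[S:6])[O:4][c:9]1ccccc1` as drawn. C1 carries a methoxy group, a double bond to S6 and a single bond to O4, and O4 is tied to C9, a carbon of a benzene ring. C9 has two ring carbons as neighbours and bears no other group. Written out, the change is `CO[C:1](=[S:6])[O:4][c:9]1ccccc1>>CO[C:1]([S:6][c:9]1ccccc1)=[O:4]`.

The ring travels from oxygen to sulfur. C9-S6 forms and C9-O4 breaks. Around C1, O4-C1 rises to a double bond and C1-S6 drops to a single bond. The product, `CO[C:1](=[O:4])[S:6][c:9]1ccccc1`, has C1 double-bonded to O4 and single-bonded to S6, with the ring now on S6. The methoxy group keeps its place on C1 from start to finish.

All five members share this core and this change. They differ at one place: the ring carbon opposite C9, three ring bonds away from it. The varied group is bonded to none of C1, O4, S6 or C9. In `COC(=S)Oc1ccccc1` that opposite carbon bears hydrogen. In the phenyl member, `COC(=S)Oc1ccc(-c2ccccc2)cc1`, it bears a second benzene ring, joined by a direct carbon-carbon bond. The 3-cyanophenyl member, `COC(=S)Oc1ccc(-c2cccc(C#N)c2)cc1`, and the 4-cyanophenyl member, `COC(=S)Oc1ccc(-c2ccc(C#N)cc2)cc1`, keep that direct link and add a cyano group to the outer ring: two ring bonds from the link in the first case, opposite the link in the second. The phenoxy member, `COC(=S)Oc1ccc(Oc2ccccc2)cc1`, puts an oxygen atom between the two rings. The varied group rides along unchanged, and the 4-cyanophenyl member ends as `COC(=O)Sc1ccc(-c2ccc(C#N)cc2)cc1`.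

As drawn, then, the members fall into three groups: hydrogen by itself; phenyl, 3-cyanophenyl and 4-cyanophenyl with a direct link between two rings; and phenoxy with an oxygen link.

Two questions stand open for anyone planning to run this. How high is the barrier for carrying the ring from O4 to S6, and does a change at the opposite ring carbon move it at all? And if it moves, what else changes from member to member along with it?

For the energies that come next, the level is ωB97M-V/def2-TZVP//B3LYP-D3(BJ)/def2-SVP in the gas phase, the energies are given in electronic energy and a barrier is counted from the reactant at its lowest located minimum, unless something else is named. Start with hydrogen and the phenyl group: the barrier in electronic energy above the reactant at its lowest located minimum at ωB97M-V/def2-TZVP//B3LYP-D3(BJ)/def2-SVP in the gas phase for the hydrogen member, 45.5 kcal/mol, and that for the phenyl member, 45.5 kcal/mol, are about the same. Now set the oxygen link beside a cyano group on the outer ring: the barrier in electronic energy above the reactant at its lowest located minimum at ωB97M-V/def2-TZVP//B3LYP-D3(BJ)/def2-SVP in the gas phase for the phenoxy member, 46.2 kcal/mol, is higher than that for the 3-cyanophenyl member, 44.7 kcal/mol. That leaves a barrier for the 4-cyanophenyl member of 44.6 kcal/mol in electronic energy above the reactant at its lowest located minimum at ωB97M-V/def2-TZVP//B3LYP-D3(BJ)/def2-SVP in the gas phase. Across the whole series the calculation finds a range of 1.6 kcal/mol between the lowest and the highest value of the barrier in electronic energy above the reactant at its lowest located minimum at ωB97M-V/def2-TZVP//B3LYP-D3(BJ)/def2-SVP in the gas phase in the series.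

Does the reaction energy change from member to member along with the barrier? For the unsubstituted ring the calculation assigns a reaction energy for the hydrogen member of -14.6 kcal/mol in electronic energy between the reactant and the product, each at its lowest located minimum at ωB97M-V/def2-TZVP//B3LYP-D3(BJ)/def2-SVP in the gas phase. With the second benzene ring in place comes a reaction energy for the phenyl member of -14.8 kcal/mol in electronic energy between the reactant and the product, each at its lowest located minimum at ωB97M-V/def2-TZVP//B3LYP-D3(BJ)/def2-SVP in the gas phase. With a cyano group two ring bonds from the link comes a reaction energy for the 3-cyanophenyl member of -14.9 kcal/mol in electronic energy between the reactant and the product, each at its lowest located minimum at ωB97M-V/def2-TZVP//B3LYP-D3(BJ)/def2-SVP in the gas phase. With the cyano group opposite the link comes a reaction energy for the 4-cyanophenyl member of -14.8 kcal/mol in electronic energy between the reactant and the product, each at its lowest located minimum at ωB97M-V/def2-TZVP//B3LYP-D3(BJ)/def2-SVP in the gas phase. With the oxygen link between the rings comes a reaction energy for the phenoxy member of -15.7 kcal/mol in electronic energy between the reactant and the product, each at its lowest located minimum at ωB97M-V/def2-TZVP//B3LYP-D3(BJ)/def2-SVP in the gas phase.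

Next, the geometry at the top of the climb. How long is the new C9-S6 bond at that point? The computed structures have C9-S6 at 2.31 Å at the transition state of the hydrogen member, C9-S6 at 2.30 Å at the transition state of the phenyl member and C9-S6 at 2.31 Å at the transition state of the phenoxy member. The two members with a cyano group on the outer ring show C9-S6 at 2.29 Å at the transition state of the 3-cyanophenyl member and C9-S6 at 2.28 Å at the transition state of the 4-cyanophenyl member.

A distance is one measure of progress, and bond order is another. On that score, bond orders are Wiberg bond orders in the IAO basis and charges are IAO charges, at B3LYP-D3(BJ)/def2-SVP. How far have the bond being made and the bond being broken each come? Over the series, the transition state is central in all five members. C9-S6 stands at 51% of its change in bond order at the transition state of the hydrogen member, and C9-O4 stands at 55% of its change in bond order. Read as a pair, C9-O4 and C9-S6 are about equally far along at the transition state of the hydrogen member. C9-S6 stands at 51% of its change in bond order at the transition state of the phenyl member, and C9-O4 stands at 54% of its change in bond order. Read the same way, at the transition state of the phenyl member, C9-O4 and C9-S6 are about equally far along. C9-S6 stands at 51% of its change in bond order at the transition state of the phenoxy member, and C9-O4 stands at 54% of its change in bond order. For the oxygen link, C9-O4 and C9-S6 are about equally far along at the transition state of the phenoxy member. C9-S6 stands at 52% of its change in bond order at the transition state of the 3-cyanophenyl member, and C9-O4 stands at 53% of its change in bond order. C9-S6 stands at 52% of its change in bond order at the transition state of the 4-cyanophenyl member, and C9-O4 stands at 53% of its change in bond order.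

Now the charges, one atom at a time. S6 is the atom that takes up the ring: what does it carry from member to member? The calculation places a charge of -0.07 e on S6 at the transition state of the hydrogen member, a charge of -0.06 e on S6 at the transition state of the phenyl member and a charge of -0.06 e on S6 at the transition state of the phenoxy member. The two members with a cyano group on the outer ring hold a charge of -0.05 e on S6 at the transition state of the 3-cyanophenyl member and a charge of -0.04 e on S6 at the transition state of the 4-cyanophenyl member.

O4 is the atom that gives up the ring. What does it carry? The computed saddle points have a charge of -0.40 e on O4 at the transition state of the hydrogen member, a charge of -0.40 e on O4 at the transition state of the phenyl member and a charge of -0.40 e on O4 at the transition state of the phenoxy member. With a cyano group on the outer ring, the values are a charge of -0.40 e on O4 at the transition state of the 3-cyanophenyl member and a charge of -0.40 e on O4 at the transition state of the 4-cyanophenyl member.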